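We begin at the reactant end of the path, with the two molecules as drawn and every bond in place: `C1COC([C:6]#[CH:8])O1.C[S:3][OH:4]>>C[S@:3]([C:6](C1OCCO1)=[CH2:8])=[O:4]`. On the left stands the alkyne. The triple bond runs between C6 and C8, C8 carries one hydrogen atom, and C6 bears the ring. That ring has five atoms, two of them oxygen. In the second molecule S3 carries a methyl group and is bonded to O4, and O4 carries H4.

The step drawn here, read from left to right, is a syn addition of a sulfenic acid to an alkyne over five centres, giving the vinyl sulfoxide.

Let us set the two sides against each other. Two bonds form, C8-H4 and C6-S3, and one breaks, O4-H4. So H4 leaves O4 for C8, and S3 gains a bond to C6. On the right, C6 and C8 are joined by a double bond, C8 carries two hydrogen atoms, and S3 holds O4 by a double bond while keeping its methyl group. The ring stays as drawn on C6.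

We need two conventions on the board now. Unless something else is named, an energy here is an electronic energy at B3LYP-D3(BJ)/def2-SVP in the gas phase, and a barrier is counted from the complex of the two partners. The bond orders are of Wiberg's kind, in the IAO basis.

The atoms to watch along the path are H4, O4 and C8 on one hand, and S3 and C6 on the other. 50% into the stretch of the path in which the bonds change, the electronic energy at B3LYP-D3(BJ)/def2-SVP in the gas phase stands at 12.3 kcal/mol above the complex of the two partners; C8-H4 is 1.63 Å long (bond order 0.22), C6-S3 is 2.36 Å long (0.33), O4-H4 is 1.06 Å long (0.65).

Where does the transition state lie? The transition state comes at 54% of the stretch of the path in which the bonds change.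

How high does it stand? The calculation gives a barrier of 12.5 kcal/mol in electronic energy above the complex of the two partners at B3LYP-D3(BJ)/def2-SVP in the gas phase. Beside it we put a barrier of 15.2 kcal/mol in electronic energy above the complex of the two partners at ωB97M-V/def2-TZVP//B3LYP-D3(BJ)/def2-SVP in the gas phase.

Is this transition state early or late? Early or late is judged here by the bond orders: on average the three forming and breaking bonds have come 34% of their way at the transition state (early under 40%, late over 60%), which makes it early; the place on the way, in per cent of the stretch, is a second measure.

Which of the three bonds has come further at the transition state? C6-S3 is further along than C8-H4 at the transition state, and C6-S3 is further along than O4-H4 at the transition state. At the transition state, O4-H4 and C8-H4 are about equally far along.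

And along the path, do O4-H4 and C8-H4 change one after the other or together? Along the path O4-H4 and C8-H4 change together.

By what point has each of the three bonds made half of its change? C6-S3 has made half of its change by 57% of the stretch of the path in which the bonds change. O4-H4 has made half of its change by 61% of that stretch, and C8-H4 has made half of its change by 62% of that stretch. The path runs in one stage.

We go on along the path and read C8-H4, C6-S3 and O4-H4 once more. 97% into the stretch of the path in which the bonds change, the electronic energy at B3LYP-D3(BJ)/def2-SVP in the gas phase stands at 14.5 kcal/mol below the complex of the two partners; C8-H4 is 1.10 Å long (bond order 0.88), C6-S3 is 1.99 Å long (0.77), O4-H4 is 1.93 Å long (0.05).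

The point at 97% of that stretch is not the path's end: its energy stands 6.3 kcal/mol above the minimum at the product end of the path. The step has a -20.8 kcal/mol reaction energy in electronic energy between the minima at the two ends of the path at B3LYP-D3(BJ)/def2-SVP in the gas phase. A basis as small as def2-SVP describes oxidised sulfur poorly. B3LYP-D3(BJ)/def2-SVP puts this step's reaction energy too high: on the same geometries ωB97M-V/def2-TZVP gives -28.4 kcal/mol.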